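In `[CH2:5]=[C:10](C)COC` the double bond joins C10 and C5: C10 carries a methyl group and a methoxymethyl group, and C5 is a methylene end. In `[O:4]=[C:2]([O:1][OH:6])C(F)(F)F` a peroxy chain runs from C2 through O1 to O6. O6 bears H6, and C2 carries the trifluoromethyl group and the carbonyl oxygen O4. The step as drawn is `COC[C:10](C)=[CH2:5].FC(F)(F)[C:2](=[O:4])[O:1][OH:6]>>COC[C@@:10]1(C)[CH2:5][O:6]1.FC(F)(F)[C:2]([OH:4])=[O:1]`. The step drawn here, read from left to right, is an epoxidation of an alkene by a peracid (the Prilezhaev reaction).

On the right, `COC[C@@:10]1(C)[CH2:5][O:6]1` holds a three-membered ring of C5, C10 and O6, and `[O:1]=[C:2]([OH:4])C(F)(F)F` carries the former H6 on O4. Reading the two sides against each other, C5-O6 forms, C10-O6 forms, and C5-C10 drops to a single bond. O6-O1 breaks and O6-H6 breaks, and H6-O4 forms. In the acid part, C2-O4 drops to a single bond and O1-C2 rises to a double bond.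

The saddle point of this step and the minima on both sides were optimised at B3LYP-D3(BJ)/def2-SVP, in gas phase. Each other level here is a single point on those geometries. How far does the barrier differ at M06-2X/def2-TZVP and at PBE0-D3(BJ)/def2-TZVP? How high is it at each level? What reaction energy does each level give?

For all that comes next, unless something else is named, barriers are counted from the separated molecules and given in electronic energy, in the gas phase, at B3LYP-D3(BJ)/def2-SVP. The shifts come first. In the calculation, set against B3LYP-D3(BJ)/def2-SVP, M06-2X/def2-TZVP//B3LYP-D3(BJ)/def2-SVP raises the barrier, counted from the separated molecules, by 14.7 kcal/mol; both barriers are in electronic energy in the gas phase. Next, set against B3LYP-D3(BJ)/def2-SVP, PBE0-D3(BJ)/def2-TZVP//B3LYP-D3(BJ)/def2-SVP raises the barrier, counted from the separated molecules, by 5.8 kcal/mol; both barriers are in electronic energy in the gas phase.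

Now the barriers themselves. Taken from the same structures, level after level on the same structures (the saddle point and the minima on both sides, from B3LYP-D3(BJ)/def2-SVP), the barrier in electronic energy above the separated molecules in the gas phase reads 3.6 kcal/mol at B3LYP-D3(BJ)/def2-SVP, 18.3 kcal/mol at M06-2X/def2-TZVP and 9.4 kcal/mol at PBE0-D3(BJ)/def2-TZVP.

Now the reaction energies. For the step as drawn, the calculation arrives at a -53.7 kcal/mol reaction energy at B3LYP-D3(BJ)/def2-SVP in the gas phase, in electronic energy, between the separate, relaxed molecules of the two sides. Beside it stands a -57.8 kcal/mol reaction energy at M06-2X/def2-TZVP//B3LYP-D3(BJ)/def2-SVP in the gas phase, in electronic energy, between the separate, relaxed molecules of the two sides. The third value is a -54.7 kcal/mol reaction energy at PBE0-D3(BJ)/def2-TZVP//B3LYP-D3(BJ)/def2-SVP in the gas phase, in electronic energy, between the separate, relaxed molecules of the two sides. Outside that comparison, ωB97M-V/def2-TZVP, which benchmarks usually find more accurate, gives this step a barrier of 14.5 kcal/mol on the same geometries.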